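The reaction `CO[c:4]1[cH:8][cH:3]c(=O)o[cH:6]1.c1csc([C:7]#[CH:1])c1>>CO[C:4]1=[CH:8][C@H:3]2C(=O)O[C@@H:6]1[C:7](c1cccs1)=[CH:1]2` calls for two new bonds, C3-C1 and C6-C7, and for the breaking of none. The step drawn here, read from left to right, is a Diels-Alder reaction of a 2-pyrone with an alkyne. The pyrone, `CO[c:4]1[cH:8][cH:3]c(=O)o[cH:6]1`, is a six-membered ring of five carbons and one oxygen, with a carbonyl group in the ring. Drawn with localised bonds, it has double bonds at C3-C8 and C4-C6, and C8-C4 is the single bond between them. C3 carries one hydrogen and is bonded to the carbonyl carbon; C6 carries one hydrogen and is bonded to the ring oxygen. C4 bears a methoxy group, and C8 bears a hydrogen. The alkyne, `[CH:1]#[C:7]c1cccs1`, has its triple bond at C1-C7: C1 is the terminal carbon and carries a hydrogen, while C7 carries a thiophene ring through a carbon next to its sulfur. In the product, `CO[C:4]1=[CH:8][C@@H:3]2[CH:1]=[C:7](c3cccs3)[C@H:6]1OC2=O`, C3 is bonded to C1 and C6 is bonded to C7. C3-C8 drops to a single bond, C4-C6 drops to a single bond, and C8-C4 rises to a double bond. C1-C7 is a double bond on the product side. C3 and C6 are the bridgeheads of a bicyclic lactone, and three bridges link them: C8 and C4 form one, C1 and C7 another, and the carbonyl carbon with the ring oxygen the third. Each bridgehead is a stereocentre in the drawing. By reaction energy is meant the difference between the separate, relaxed molecules of the two sides; all energies are electronic energies in the gas phase; both levels are run on one set of geometries, from B3LYP-D3(BJ)/def2-SVP. This step's reaction energy reads -40.8 kcal/mol at M06-2X/def2-TZVP and -45.7 kcal/mol at ωB97M-V/def2-TZVP: the reaction energy shifts by -4.9 kcal/mol. Among the 389 steps counted for this class, the median shift is -4.9 kcal/mol, with eight of ten between -5.9 kcal/mol and -4.3 kcal/mol; among those counted, this step lies inside that span. On a further step of the class, the reaction energy at ωB97M-V/def2-TZVP is estimated as the one at M06-2X/def2-TZVP less 4.9 kcal/mol, allowing 1.0 kcal/mol, that span's farthest reach from its median; such a margin covers the move from one level to the other and says nothing of the error left at the second. On this step -40.8 kcal/mol less 4.9 kcal/mol gives -45.7 kcal/mol, which is the value computed at ωB97M-V/def2-TZVP to the tenth.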